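In `CC(C)(C)/[C:4](C)=[S+:3]/[O-:6].N#C[C:7]#[C:1]C#N>>CC(C)(C)[C@@:4]1(C)[S:3][O:6][C:1](C#N)=[C:7]1C#N`, C4 bears a methyl and a tert-butyl group and is joined by a double bond to S3, which carries O6, and each end of the triple bond C1-C7 bears a cyano group. The formal charges of the left side sit on S3 and O6.

The step drawn here, read from left to right, is a 1,3-dipolar cycloaddition of a sulfine (a thiocarbonyl oxide) to an alkyne.

Two bonds form, C4-C7 and O6-C1, and a ring closes. C4-S3 drops to a single bond. C7-C1 is drawn as a double bond in the product. The product has a five-membered ring of C4, S3, O6, C1 and C7, and its formal charges are gone.

From the structures one would expect a good electronic match. The forecaster reasoned that the methyl and tert-butyl groups would push electron density into the dipole and, probably mistakenly, that they would make C4 its nucleophilic end, which in a sulfine is more likely the oxygen. It reasoned that the two cyano groups would make C1 and C7 very receptive. The forecaster reasoned that the tert-butyl group would have to stay clear of the forming C4-C7 bond. That demand should raise the barrier somewhat over what the electronics alone would give. The forecaster expected the reaction to release energy. A triple bond traded for a double bond and two new sigma bonds should pay off. The forecaster reasoned that the charge-separated sulfur-oxygen bond, which it mistook for a weak bond although in a sulfine it is short and strong, would become an ordinary single bond. It expected conjugation with both cyano groups to stabilize the new ring double bond. The weak sulfur-oxygen single bond in the ring should take back part of that gain.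

How high does the saddle point stand? Throughout, energies are given in electronic energy at ωB97M-V/def2-TZVP//B3LYP-D3(BJ)/def2-SVP in the gas phase, unless something else is named, and a barrier is counted from the separated molecules. The calculation gives a 17.0 kcal/mol barrier in electronic energy above the separated molecules at ωB97M-V/def2-TZVP//B3LYP-D3(BJ)/def2-SVP in the gas phase. The blind forecast of 16.0 kcal/mol for the barrier in electronic energy above the separated molecules at ωB97M-V/def2-TZVP//B3LYP-D3(BJ)/def2-SVP in the gas phase lies 1.0 kcal/mol under the calculated value and counts as a hit.

The same saddle point can be quoted in other kinds of energy. Zero-point energy comes first, with a 17.8 kcal/mol barrier in electronic energy with zero-point energy above the separated molecules at ωB97M-V/def2-TZVP//B3LYP-D3(BJ)/def2-SVP in the gas phase. Enthalpy comes next, with a 17.1 kcal/mol barrier in enthalpy above the separated molecules at ωB97M-V/def2-TZVP//B3LYP-D3(BJ)/def2-SVP in the gas phase.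

The free energy of activation is the difference in free energy between the transition state and the separated molecules in a chosen standard state. Going from electronic energy to free energy (harmonic, 1 atm) at B3LYP-D3(BJ)/def2-SVP in the gas phase raises the barrier, counted from the separated molecules, by 12.5 kcal/mol. The corresponding figure is a 29.5 kcal/mol barrier in free energy (harmonic, 1 atm) above the separated molecules at ωB97M-V/def2-TZVP//B3LYP-D3(BJ)/def2-SVP in the gas phase. The treatment of low modes is the next choice, and it yields a 30.0 kcal/mol barrier in free energy (low modes after Grimme, 1 atm) above the separated molecules at ωB97M-V/def2-TZVP//B3LYP-D3(BJ)/def2-SVP in the gas phase. The standard state is the final choice, with a 27.6 kcal/mol barrier in free energy (harmonic, 1 M) above the separated molecules at ωB97M-V/def2-TZVP//B3LYP-D3(BJ)/def2-SVP in the gas phase and a 28.1 kcal/mol barrier in free energy (low modes after Grimme, 1 M) above the separated molecules at ωB97M-V/def2-TZVP//B3LYP-D3(BJ)/def2-SVP in the gas phase.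

The step delivers a -46.2 kcal/mol reaction energy in electronic energy between the minima at the two ends of the path at ωB97M-V/def2-TZVP//B3LYP-D3(BJ)/def2-SVP in the gas phase. The path also carries a -48.8 kcal/mol reaction energy in electronic energy between the minima at the two ends of the path at B3LYP-D3(BJ)/def2-SVP in the gas phase. The separated molecules show a -52.0 kcal/mol reaction energy in electronic energy between the separate, relaxed molecules of the two sides at ωB97M-V/def2-TZVP//B3LYP-D3(BJ)/def2-SVP in the gas phase. The blind forecast of -38.0 kcal/mol for the reaction energy in electronic energy between the separate, relaxed molecules of the two sides at ωB97M-V/def2-TZVP//B3LYP-D3(BJ)/def2-SVP in the gas phase lies 14.0 kcal/mol over the calculated value.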